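`CCO[C@@H:9]([CH:3]=[CH2:2])[O:8][C:6](C)=[CH2:7]>>CCO/[CH:9]=[CH:3]/[CH2:2][CH2:7][C:6](C)=[O:8]`

`C[C:6]([O:8][C@H:9](c1ccco1)[CH:3]=[CH2:2])=[CH2:7]>>C[C:6](=[O:8])[CH2:7][CH2:2]/[CH:3]=[CH:9]/c1ccco1`

The two reactions shown share their class: either one, taken from left to right as drawn, is a Claisen-type [3,3]-sigmatropic rearrangement of an allyl vinyl or allyl aryl ether, sulfide or amine.

In the ethoxy member and in the 2-furyl member alike, the labels C2, C3, C6, C7, O8 and C9 mark the same positions. On the left-hand side of each reaction stands an open-chain ether: O8 joins C9 to C6, C9 carries a vinyl unit made of C3 and C2, and C6 carries a methyl group and a double bond to the methylene end C7. On the right-hand side stands an open-chain methyl ketone, with O8 as the carbonyl oxygen on C6 and a chain that runs from C6 through C7 and C2 to C3 and C9. In both reactions, C7-C2 forms and O8-C9 breaks. C6-O8 rises to a double bond, C9-C3 rises to a double bond, C7-C6 drops to a single bond, and C3-C2 drops to a single bond.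

The one group that is changed sits on C9. In the ethoxy member it is an ethoxy group, bonded through its oxygen. In the 2-furyl member it is a 2-furyl group, a ring of five atoms bonded through the ring carbon next to the ring oxygen. On both sides of each reaction, this group stands directly on C9, an atom whose bonds change. C9 is a stereocentre on the left-hand side and an alkene carbon on the right-hand side.

Only the level changes; the reaction energies stay electronic and in the gas phase; at neither level is a structure relaxed again: reactants and products stand as optimised at B3LYP-D3(BJ)/def2-SVP; two reaction energies within 1.0 kcal/mol of each other are too close to call; otherwise the more negative one is named as the lower; a reaction energy is, for both members, the difference between the reactant and the product, each at its lowest located minimum, left-hand side subtracted from right-hand side.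

At B3LYP-D3(BJ)/def2-SVP the reaction energy of the ethoxy member is -20.6 kcal/mol and that of the 2-furyl member -27.4 kcal/mol; the difference comes to 6.8 kcal/mol, and the lower value belongs to the 2-furyl member.

For the reaction energy at ωB97M-V/def2-TZVP the calculation returns -19.2 kcal/mol for the ethoxy member and -25.0 kcal/mol for the 2-furyl member; the difference comes to 5.8 kcal/mol, and the lower value belongs to the 2-furyl member.

The difference, the 2-furyl member's reaction energy less the ethoxy member's, is itself a reaction energy: that of a formal exchange, the 2-furyl member's reaction run forwards and the ethoxy member's run backwards.

As the level changes, the ethoxy member's reaction energy shifts by +1.4 kcal/mol, the 2-furyl member's by +2.4 kcal/mol: the difference goes from -6.8 kcal/mol to -5.8 kcal/mol, a change of 1.0 kcal/mol.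

Within the class (1,459 counted pairs from 1,490 reactions), this change of level shifts a reaction energy by 1.1 kcal/mol and the difference within a pair by 0.7 kcal/mol, median sizes; in eight pairs out of ten the difference changes by at most 1.5 kcal/mol; a lower member can be named at B3LYP-D3(BJ)/def2-SVP in 1,071 pairs: at ωB97M-V/def2-TZVP the same member is lower in 929, the other in 1, and the call is too close in 141; this pair is part of that count.

Looking ahead to the next pair of this class, take the difference at ωB97M-V/def2-TZVP to be its value at B3LYP-D3(BJ)/def2-SVP: within 1.5 kcal/mol of that value eight times out of ten; in 929 of the 1,071 ranked pairs the lower member stays the same; one reaction energy alone shifts by 1.1 kcal/mol in the median, more than the 0.7 kcal/mol of a difference but short of double; whether either level is right in itself, these counts do not say.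

This pair's own difference changes by 1.0 kcal/mol between the two settings, within the rule's 1.5 kcal/mol; the ranking is the same both times: the 2-furyl member lies lower at B3LYP-D3(BJ)/def2-SVP and at ωB97M-V/def2-TZVP.

How often such an estimate holds was counted on some computed cases of the class; for further cases it may hold less often.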